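`CC(=O)O/[CH:7]=[CH:8]/[CH:1]=[CH2:9].C[C:6](C(=O)C(F)(F)F)=[CH2:4]`

C7 carries the oxygen of an ester group, and C9 is a methylene end of the same chain. C6 carries a methyl group and the trifluoroacetyl group, and C4 is the methylene end beside it: `CC(=O)O/[CH:7]=[CH:8]/[CH:1]=[CH2:9].C[C:6](C(=O)C(F)(F)F)=[CH2:4]>>CC(=O)O[C@H:7]1[CH:8]=[CH:1][CH2:9][CH2:4][C@@:6]1(C)C(=O)C(F)(F)F`.

The step drawn here, read from left to right, is a Diels-Alder reaction.

Which bonds change? C9-C4 and C7-C6 form, C1-C8 rises to a double bond, and C7-C8, C1-C9 and C4-C6 drop to single bonds. The product has a six-membered ring.

How high should the climb be? The forecaster reasoned that the acetoxy oxygen raised the diene's occupied frontier orbital. The forecaster reasoned that the trifluoroacetyl group drew electron density strongly. The forecaster expected these features to lower the barrier against an unactivated case. The forecaster expected the methyl group on C6, the quaternary centre forming there and a strongly asynchronous path to keep the barrier from being very low.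

And how much energy should the step release? The forecaster reasoned that trading two pi bonds for two sigma bonds would release a great deal. It expected the quaternary carbon and the lost conjugation of carbonyl and alkene to trim that release somewhat.

Unless something else is named, barriers are counted from the separated molecules and given in electronic energy, in the gas phase, at ωB97M-V/def2-TZVP//B3LYP-D3(BJ)/def2-SVP. The transition state is endo, with the trifluoroacetyl carbonyl group s-cis to the C4-C6 double bond, and its reacting atoms form a ring of six atoms. The calculation gives the step a barrier of 13.4 kcal/mol at ωB97M-V/def2-TZVP//B3LYP-D3(BJ)/def2-SVP in the gas phase, in electronic energy, above the separated molecules. On the height of this climb, the blind forecast of 17.0 kcal/mol for the barrier in electronic energy above the separated molecules at ωB97M-V/def2-TZVP//B3LYP-D3(BJ)/def2-SVP in the gas phase came out 3.6 kcal/mol too high.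

Which kind of energy is meant? Zero-point energy is the vibrational energy that a molecule keeps even at absolute zero. With it the step shows a barrier of 15.2 kcal/mol at ωB97M-V/def2-TZVP//B3LYP-D3(BJ)/def2-SVP in the gas phase, in electronic energy with zero-point energy, above the separated molecules. Going from electronic energy to electronic energy with zero-point energy at B3LYP-D3(BJ)/def2-SVP in the gas phase raises the barrier, counted from the separated molecules, by 1.8 kcal/mol. Enthalpy brings a barrier of 14.4 kcal/mol at ωB97M-V/def2-TZVP//B3LYP-D3(BJ)/def2-SVP in the gas phase, in enthalpy, above the separated molecules. Free energy brings a barrier of 29.6 kcal/mol at ωB97M-V/def2-TZVP//B3LYP-D3(BJ)/def2-SVP in the gas phase, in free energy (harmonic, 1 atm), above the separated molecules. Going from electronic energy to free energy (harmonic, 1 atm) at B3LYP-D3(BJ)/def2-SVP in the gas phase raises the barrier, counted from the separated molecules, by 16.2 kcal/mol. A separate treatment of the low modes brings a barrier of 30.1 kcal/mol at ωB97M-V/def2-TZVP//B3LYP-D3(BJ)/def2-SVP in the gas phase, in free energy (low modes after Grimme, 1 atm), above the separated molecules. The change of standard state brings a barrier of 27.7 kcal/mol at ωB97M-V/def2-TZVP//B3LYP-D3(BJ)/def2-SVP in the gas phase, in free energy (harmonic, 1 M), above the separated molecules. With both changes the step shows a barrier of 28.2 kcal/mol at ωB97M-V/def2-TZVP//B3LYP-D3(BJ)/def2-SVP in the gas phase, in free energy (low modes after Grimme, 1 M), above the separated molecules.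

What does the method do to the figure? The geometries stay fixed from here on. The barrier in electronic energy above the separated molecules in the gas phase, always with the saddle point and the minima on both sides as optimised at B3LYP-D3(BJ)/def2-SVP, comes to 4.1 kcal/mol at B3LYP-D3(BJ)/def2-SVP, 11.3 kcal/mol at ωB97X-D/6-311+G(d,p), 8.4 kcal/mol at ωB97X-D/def2-SVP and 13.4 kcal/mol at ωB97M-V/def2-TZVP. With B3LYP-D3(BJ)/def2-SVP as the reference, ωB97X-D/def2-SVP//B3LYP-D3(BJ)/def2-SVP gives a barrier, counted from the separated molecules, that is 4.3 kcal/mol higher, in electronic energy in the gas phase. With B3LYP-D3(BJ)/def2-SVP as the reference, ωB97X-D/6-311+G(d,p)//B3LYP-D3(BJ)/def2-SVP gives a barrier, counted from the separated molecules, that is 7.2 kcal/mol higher, in electronic energy in the gas phase.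

What do continuum solvent models do? Going from the gas phase to a conductor-like polarizable continuum model of toluene at B3LYP-D3(BJ)/def2-SVP, in electronic energy, moves the barrier, counted from the separated molecules, by 0.1 kcal/mol: the two values count as about the same. Going from the gas phase to the SMD (solvation model based on density) continuum model of toluene at B3LYP-D3(BJ)/def2-SVP, in electronic energy, moves the barrier, counted from the separated molecules, by 0.0 kcal/mol: the two values count as about the same. Going from the gas phase to a conductor-like polarizable continuum model of acetonitrile at B3LYP-D3(BJ)/def2-SVP, in electronic energy, moves the barrier, counted from the separated molecules, by 0.0 kcal/mol: the two values count as about the same. Going from the gas phase to the SMD (solvation model based on density) continuum model of acetonitrile at B3LYP-D3(BJ)/def2-SVP, in electronic energy, moves the barrier, counted from the separated molecules, by 0.6 kcal/mol: the two values count as about the same.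

Where does the step lead? The path has a reaction energy of -34.9 kcal/mol at ωB97M-V/def2-TZVP//B3LYP-D3(BJ)/def2-SVP in the gas phase, in electronic energy, between the minima at the two ends of the path. It also shows a reaction energy of -30.3 kcal/mol at B3LYP-D3(BJ)/def2-SVP in the gas phase, in electronic energy, between the minima at the two ends of the path. The step has a reaction energy of -43.3 kcal/mol at ωB97M-V/def2-TZVP//B3LYP-D3(BJ)/def2-SVP in the gas phase, in electronic energy, between the separate, relaxed molecules of the two sides. The blind forecast of -33.0 kcal/mol for the reaction energy in electronic energy between the separate, relaxed molecules of the two sides at ωB97M-V/def2-TZVP//B3LYP-D3(BJ)/def2-SVP in the gas phase came out 10.3 kcal/mol too high.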